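The bonds to make and break stand in the step `CS[C:9](=[S:4])[O:5][C@@H:2](C=O)[CH3:3]>>CS[C:9]([SH:4])=[O:5].O=C[CH:2]=[CH2:3]`: H3-S4 forms, H3-C3 breaks and C2-O5 breaks. The step drawn here, read from left to right, is a Chugaev elimination. The reactant is `CS[C:9](=[S:4])[O:5][C@H:2]([CH3:3])C=O`. In it C9 bears a methylsulfanyl group, a double bond to S4 and a single bond to O5. O5 links C9 to C2, a stereocentre that also carries a formyl group, one hydrogen and the methyl carbon C3, and H3 is one of the three hydrogens on C3. Two molecules stand on the product side. In `CS[C:9](=[O:5])[SH:4]`, C9 bears a methylsulfanyl group, O5 as a carbonyl oxygen and S4 as a thiol sulfur. The other product, `[CH2:3]=[CH:2]C=O`, is propenal, with the formyl group on C2 and C3 as its terminal methylene. H3 passes from C3 to S4. C3-C2 rises to a double bond, O5-C9 rises to a double bond, and C9-S4 drops to a single bond. A reaction energy is the difference between the separate, relaxed molecules of the two sides; one set of geometries, optimised at B3LYP-D3(BJ)/def2-SVP, serves both levels; the energies are electronic, in the gas phase. The reaction energy of this step is 12.2 kcal/mol at B3LYP-D3(BJ)/def2-SVP, 10.9 kcal/mol at ωB97M-V/def2-TZVP; that is a shift of -1.3 kcal/mol. Over 148 counted steps of this class, the same change of level shifts the reaction energy by -2.2 kcal/mol in the median, by -3.2 kcal/mol to -0.7 kcal/mol in eight of ten; among those counted, this step lies inside that span. Given a further step of the class, its reaction energy at B3LYP-D3(BJ)/def2-SVP less 2.2 kcal/mol stands for the one at ωB97M-V/def2-TZVP, with a margin of 1.5 kcal/mol, as far as that span reaches from the median; the margin is on the shift between the two levels alone, not on how accurate either level is. Worked on this step, 12.2 kcal/mol less 2.2 kcal/mol makes 10.0 kcal/mol; the value computed at ωB97M-V/def2-TZVP is 10.9 kcal/mol; the difference, 0.9 kcal/mol, is inside the margin.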